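`C[C@@:7]1(c2ccc(Cl)cc2)[CH:6]=[CH:2][CH2:1][S:3]1(=O)=O`

Student: When people quote the barrier of this step, which number do they mean?

Tutor: Start with the ring. C7 carries a methyl group and a chlorophenyl group and is bonded to S3. S3 carries two oxygens, and its other ring bond goes to C1, a methylene carbon. C6 and C2 are the two carbons of the ring double bond, and C6 stands next to C7. The reactant is a five-membered ring. Here is the step as drawn: `C[C@@:7]1(c2ccc(Cl)cc2)[CH:6]=[CH:2][CH2:1][S:3]1(=O)=O>>C/[C:7](c1ccc(Cl)cc1)=[CH:6]/[CH:2]=[CH2:1].O=[S:3]=O`. As drawn, from left to right, this step is a cheletropic loss of sulfur dioxide from a 3-sulfolene to a diene. C7-S3 and C1-S3 break, and S3 leaves with its two oxygens. C7-C6 rises to a double bond, C2-C1 rises to a double bond, and C6-C2 drops to a single bond.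

Between the ring and the products stands a saddle point. How high does it stand? And does the answer stay the same when the kind of energy or the zero changes?

Let us fix a convention: unless something else is named, an energy here is an electronic energy at ωB97M-V/def2-TZVP on geometries from B3LYP-D3(BJ)/def2-SVP in the gas phase, and a barrier is counted from the reactant at its lowest located minimum. This step has a barrier in electronic energy above the reactant at its lowest located minimum at ωB97M-V/def2-TZVP//B3LYP-D3(BJ)/def2-SVP in the gas phase that comes to 31.8 kcal/mol.

Now go from one kind of energy to the next. The first correction leads to a barrier in electronic energy with zero-point energy above the reactant at its lowest located minimum at ωB97M-V/def2-TZVP//B3LYP-D3(BJ)/def2-SVP in the gas phase that comes to 29.6 kcal/mol.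

The enthalpy of activation is the difference in enthalpy between the saddle point and the reactant, the heat needed at constant pressure to bring the reactant up to the saddle point. The calculation places a barrier in enthalpy above the reactant at its lowest located minimum at ωB97M-V/def2-TZVP//B3LYP-D3(BJ)/def2-SVP in the gas phase that comes to 30.1 kcal/mol.

Next comes a barrier in free energy (harmonic, 1 atm) above the reactant at its lowest located minimum at ωB97M-V/def2-TZVP//B3LYP-D3(BJ)/def2-SVP in the gas phase that comes to 28.5 kcal/mol. Seen as a shift, going from electronic energy to free energy (harmonic, 1 atm) at B3LYP-D3(BJ)/def2-SVP in the gas phase lowers the barrier, counted from the reactant at its lowest located minimum, by 3.3 kcal/mol.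

The treatment of the low modes is a further choice, and it gives a barrier in free energy (low modes after Grimme, 1 atm) above the reactant at its lowest located minimum at ωB97M-V/def2-TZVP//B3LYP-D3(BJ)/def2-SVP in the gas phase that comes to 28.6 kcal/mol.

The standard state is the remaining choice. The harmonic treatment then gives a barrier in free energy (harmonic, 1 M) above the reactant at its lowest located minimum at ωB97M-V/def2-TZVP//B3LYP-D3(BJ)/def2-SVP in the gas phase that comes to 28.5 kcal/mol. The treatment of low modes gives a barrier in free energy (low modes after Grimme, 1 M) above the reactant at its lowest located minimum at ωB97M-V/def2-TZVP//B3LYP-D3(BJ)/def2-SVP in the gas phase that comes to 28.6 kcal/mol.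

From where is the climb counted? Every barrier so far starts at the reactant at its lowest located minimum. The minimum at the reactant end of the path is a starting point of its own. That second zero comes with a barrier in electronic energy above the minimum at the reactant end of the path at ωB97M-V/def2-TZVP//B3LYP-D3(BJ)/def2-SVP in the gas phase that comes to 31.6 kcal/mol.

And where does the step lead? The step has a reaction energy of -1.2 kcal/mol in electronic energy between the minima at the two ends of the path at B3LYP-D3(BJ)/def2-SVP in the gas phase. It also has a reaction energy of 10.5 kcal/mol in electronic energy between the minima at the two ends of the path at ωB97M-V/def2-TZVP//B3LYP-D3(BJ)/def2-SVP in the gas phase.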